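`N#C[C:8]#[N+:7][O-:9].CC/[CH:6]=[CH:4]/[N+](=O)[O-]`

Two bonds have to be made here: C8-C4 forms and O9-C6 forms. Nothing is broken outright. The partners are `N#C[C:8]#[N+:7][O-:9]`, which carries a cyano group on C8 and a formally negative oxygen O9 next to a formally positive N7, and `CC/[CH:6]=[CH:4]/[N+](=O)[O-]`, an alkene with a nitro group on C4 and an ethyl group on C6. The product is `CC[C@@H:6]1[O:9][N:7]=[C:8](C#N)[C@H:4]1[N+](=O)[O-]`, a five-membered ring in which C8 is tied to the carbon bearing the nitro group and O9 to the carbon bearing the ethyl group.

The drawn structures show what goes along with the two new bonds. C8-N7 drops to a double bond, and C4-C6 drops to a single bond. At the transition state the reacting atoms C8, N7, O9, C6 and C4 form a ring of five atoms.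

That leaves the questions a chemist wants answered. How high is the climb? Where on the path does the top lie? Do the bond changes come in one go, or is there a pause on the way? And what do the two new bonds look like at different places on the path?

Some conventions are needed to follow the path: energies are given in electronic energy at B3LYP-D3(BJ)/def2-SVP in the gas phase, unless something else is named, and a barrier is counted from the complex of the two partners. Also, by bond order is meant the Wiberg bond order in the IAO basis, by charge the IAO charge.

Start on the way up and look at the two gaps that must close, the one between the carbons and the one between oxygen and carbon. In the calculation, at 26% of the stretch of the path in which the bonds change the electronic energy at B3LYP-D3(BJ)/def2-SVP in the gas phase is 15.5 kcal/mol above the complex of the two partners, with C8-C4 at 2.31 Å (bond order 0.20), O9-C6 at 2.32 Å (0.17).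

Where is the top? The computed path says that the transition state lies at 32% of the stretch of the path in which the bonds change, and judged by how far the bond changes have come, the transition state is early.

Now go over the top and look at the same two contacts again on the product side, together with the energy relative to the starting complex. The calculation finds that at 76% of the stretch of the path in which the bonds change the electronic energy at B3LYP-D3(BJ)/def2-SVP in the gas phase is 8.2 kcal/mol below the complex of the two partners, with C8-C4 at 1.70 Å (bond order 0.84), O9-C6 at 1.90 Å (0.65).

Is there any resting place between these points, with one bond made and the other still open? As for the shape of the whole journey, along the path the bonds change in one stage. For each new bond the midpoint of its change can be located: C8-C4 is half changed at 47% of the stretch of the path in which the bonds change, and O9-C6 is half changed at 53% of that stretch.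

What remains is the height of the climb itself. The path's own top corresponds to a barrier of 16.0 kcal/mol in electronic energy above the complex of the two partners at B3LYP-D3(BJ)/def2-SVP in the gas phase. Single-point energies on the same geometries give a barrier of 17.6 kcal/mol in electronic energy above the complex of the two partners at ωB97M-V/def2-TZVP//B3LYP-D3(BJ)/def2-SVP in the gas phase.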